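In `[N-:1]=[N+:4]=[O:5].C1CC[C:7](C2OCCO2)=[CH:6]C1>>C1CC[C@:7]2(C3OCCO3)[O:5][N:4]=[N:1][C@@H:6]2C1` two bonds have to be made, O5-C7 and N1-C6. The step drawn here, read from left to right, is a 1,3-dipolar cycloaddition of nitrous oxide to an alkene. Nitrous oxide is a chain of three atoms, N1, N4 and O5, with N1 and O5 at its two ends, a formal negative charge on N1 and a formal positive charge on N4. The alkene is a six-membered carbon ring with its double bond between C6 and C7. C6 carries one hydrogen. C7 carries no hydrogen; its substituent is a five-membered ring with two oxygen atoms, attached through the carbon that stands between those two oxygens. O5 bonds to C7, the carbon with that substituent, and N1 bonds to C6, the carbon with the hydrogen. C7-C6 drops to a single bond, and O5-N4 drops to a single bond. New in the product is a neutral five-membered ring of O5, N4, N1, C6 and C7, fused to the carbon ring at C6 and C7; C7 now bears O5 beside its substituent, and C6 bears N1 beside its hydrogen. Counted from the separated molecules: electronic energies, gas phase, geometries from B3LYP-D3(BJ)/def2-SVP throughout. Between B3LYP-D3(BJ)/def2-SVP and B3LYP-D3(BJ)/def2-TZVP this step's barrier moves by +3.8 kcal/mol: from 23.6 kcal/mol to 27.4 kcal/mol. That move has a median of +3.4 kcal/mol in its class (284 steps computed alike) and runs from +3.0 kcal/mol to +4.0 kcal/mol in eight of ten: this step lies inside that span. On a next step computed alike the B3LYP-D3(BJ)/def2-SVP barrier and the class's median together estimate the barrier that B3LYP-D3(BJ)/def2-TZVP would give, allowance 0.6 kcal/mol: in eight of ten cases or more a counted step stayed within the allowance. With no median added, this step's two barriers, 23.6 kcal/mol and 27.4 kcal/mol, are 3.8 kcal/mol apart; counting the median in, the sum is 27.0 kcal/mol, the distance 0.4 kcal/mol: within the allowance. This step does not belong to the 284 steps counted.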